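`C1CC([C:7]#[N+:3][N-:6][CH:2]=[CH2:1])C1`

Which groups sit on the reacting atoms? A cyclobutyl group sits on C7, and C1 is the methylene end of a vinyl group whose other carbon, C2, bears one hydrogen and is bonded to N6. The step as drawn is `C1CC([C:7]#[N+:3][N-:6][CH:2]=[CH2:1])C1>>C1CC([C:7]2=[N:3][N:6]=[CH:2][CH2:1]2)C1`.

The step drawn here, read from left to right, is a 1,5-electrocyclisation of an N-vinyl nitrile imine.

What is each molecule? The reactant `[CH2:1]=[CH:2][N-:6][N+:3]#[C:7]C1CCC1` is an open chain of five atoms carrying the cyclobutyl group: C7 is triply bonded to N3, which has a formal positive charge, and N3 is joined to N6, which has a formal negative charge. The product `[CH:2]1=[N:6][N:3]=[C:7](C2CCC2)[CH2:1]1` is a neutral five-membered ring of C7, N3, N6, C2 and C1.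

Which bonds change as drawn? C7-C1 forms and is the one new bond. C7-N3, triple in the reactant, is drawn double in the product. N6-C2 rises to a double bond. C2-C1 drops to a single bond.

All energies are electronic energies in the gas phase; one set of geometries, optimised at B3LYP-D3(BJ)/def2-SVP, serves both levels; by reaction energy is meant the difference between the reactant and the product, each at its lowest located minimum.

From M06-2X/def2-TZVP to ωB97M-V/def2-TZVP this step's reaction energy goes from -42.8 kcal/mol to -48.4 kcal/mol, a shift of -5.6 kcal/mol.

Among the 133 steps counted for this class, the median shift is -5.8 kcal/mol, with eight of ten between -6.5 kcal/mol and -5.1 kcal/mol; this step, one of those counted, lies inside that span.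

For a further step in this class, the estimate of the reaction energy at ωB97M-V/def2-TZVP is the value at M06-2X/def2-TZVP less 5.8 kcal/mol, with a margin of 0.7 kcal/mol, that span's farthest reach from its median; that margin is on the change of level alone.

This step by the rule: -42.8 kcal/mol less 5.8 kcal/mol comes to -48.6 kcal/mol; the value computed at ωB97M-V/def2-TZVP is -48.4 kcal/mol; the two values lie 0.2 kcal/mol apart, inside the margin.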